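How much does one group on a reacting carbon matter to the barrier of a ring closure?

Start with the acetyl member, its reacting atoms labelled: `CC(=O)/[CH:2]=[N+:8](\C)[CH2-:9].C[N:4]=[CH2:7]>>CC(=O)[C@@H:2]1[N:8](C)[CH2:9][N:4](C)[CH2:7]1`. The cyano member is the same reaction with the cyano group in place of the acetyl group: `C/[N+:8]([CH2-:9])=[CH:2]\C#N.C[N:4]=[CH2:7]>>C[N:8]1[CH2:9][N:4](C)[CH2:7][C@@H:2]1C#N`. In both, the dipole offers C2 and C9 at its two ends, with N8 between them, and the partner imine `[CH2:7]=[N:4]C` offers C7 and N4. Two bonds form, C2-C7 and C9-N4, and C7-N4 and C2-N8 each drop to a single bond. The drawn product holds a five-membered ring.

The varied group is bonded to C2, and C2 is an atom that gains a bond. It stands directly on the reacting atoms, then, and a sceptic has several things to ask. Does the barrier respond to the swap, and by how much? If it does, where does the difference appear at the transition state: in the new bond at C2, in the new bond at the other end of the dipole, in the charges?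

The size of the effect has to be known first. What follows is electronic energy at ωB97M-V/def2-TZVP on geometries from B3LYP-D3(BJ)/def2-SVP in the gas phase, with each barrier counted from the separated molecules, wherever nothing else is named. In the calculation, from the cyano member to the acetyl member the barrier in electronic energy above the separated molecules at ωB97M-V/def2-TZVP//B3LYP-D3(BJ)/def2-SVP in the gas phase goes up by 1.7 kcal/mol, from 2.4 kcal/mol to 4.1 kcal/mol.

Now the transition states, and for these a measure is needed. Charges are IAO charges and bond orders are Wiberg bond orders in the IAO basis, at B3LYP-D3(BJ)/def2-SVP. Beginning with the carbon that carries the group, the two members are about the same in the share of its change in bond order that C2-C7 has made, the charge on C2, the charge on C7 and the charge on N4, all at the transition state.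

The next bond to ask about is C9-N4. Here, the share of its change in bond order that C9-N4 has made at the transition state of the acetyl member, 36%, is larger than that at the transition state of the cyano member, 30%. What charge does the calculation place on that carbon? It has C9 with a charge of -0.15 e at the transition state of the cyano member, beside C9 with a charge of -0.13 e at the transition state of the acetyl member.

How evenly do the two new bonds develop in each member? Computed for the one, at the transition state of the cyano member, C2-C7 and C9-N4 are about equally far along; for the other, at the transition state of the acetyl member, C9-N4 and C2-C7 are about equally far along. And where on the path do these structures stand? Along the reaction coordinate, the transition state is early in both members.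

What remains is the end of the step. Once the ring is closed, the reaction energy in electronic energy between the separate, relaxed molecules of the two sides at ωB97M-V/def2-TZVP//B3LYP-D3(BJ)/def2-SVP in the gas phase for the cyano member, -54.4 kcal/mol, is lower than that for the acetyl member, -52.1 kcal/mol.

One check is left for the sceptic: how much of the barrier difference depends on the method used for the energies? For comparison, the barrier in electronic energy above the separated molecules at B3LYP-D3(BJ)/def2-SVP in the gas phase for the acetyl member, 1.4 kcal/mol, is higher than that for the cyano member, 0.0 kcal/mol.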